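Question: for the cycloaddition of `[O-:6][N+:2]#[C:5]Br` to `CO/[CH:4]=[CH:9]/[N+](=O)[O-]`, how does the computed barrier depend on the level of theory used on one set of optimised geometries?

At the saddle point the reacting atoms form a ring of five atoms: C5, N2 and O6 from `Br[C:5]#[N+:2][O-:6]`, C4 and C9 from `CO/[CH:4]=[CH:9]/[N+](=O)[O-]`. The drawn structures tell what happens in that ring. C5 carries the bromine atom and is drawn with a triple bond to N2, which bears a formal positive charge; O6 bears the formal negative charge. In the alkene, C4 carries the methoxy group and C9 the nitro group. Two bonds form: C5-C4 is a new bond, and O6-C9 closes the heterocycle. C5-N2 drops to a double bond, and C4-C9 drops to a single bond. The product `CO[C@H:4]1[C:5](Br)=[N:2][O:6][C@@H:9]1[N+](=O)[O-]` is a five-membered heterocycle in which the methoxy carbon is joined to the bromine-bearing carbon and the nitro carbon is joined to oxygen.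

The saddle point and the minima on both sides were optimised at B3LYP-D3(BJ)/def2-SVP in the gas phase; each of the other levels is a single point on those geometries. Two questions are open. By how much does the barrier differ when the energy is taken at another level? And how high is the barrier at each level?

Energies need a convention, which is this: the level is B3LYP-D3(BJ)/def2-SVP in the gas phase and the energies are given in electronic energy, unless something else is named; a barrier is counted from the separated molecules.

The shifts come before the barriers, one level after another. For the single point that is taken up at the start, the finding is that, set against B3LYP-D3(BJ)/def2-SVP, M06-2X/def2-TZVP//B3LYP-D3(BJ)/def2-SVP raises the barrier, counted from the separated molecules, by 8.4 kcal/mol, both in electronic energy in the gas phase. For the other single point, set against B3LYP-D3(BJ)/def2-SVP, PBE0-D3(BJ)/def2-TZVP//B3LYP-D3(BJ)/def2-SVP raises the barrier, counted from the separated molecules, by 2.3 kcal/mol, both in electronic energy in the gas phase.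

Now the barriers themselves, in the same order, starting with the geometry's own level. The optimisation level yields a barrier of 10.1 kcal/mol in electronic energy above the separated molecules at B3LYP-D3(BJ)/def2-SVP in the gas phase. The next single point gives a barrier of 18.6 kcal/mol in electronic energy above the separated molecules at M06-2X/def2-TZVP//B3LYP-D3(BJ)/def2-SVP in the gas phase. From the remaining single point comes a barrier of 12.4 kcal/mol in electronic energy above the separated molecules at PBE0-D3(BJ)/def2-TZVP//B3LYP-D3(BJ)/def2-SVP in the gas phase.

What do the same three levels say about the energy of the whole step, from the two separate reactants to the ring product? At the geometry's own level the answer is a reaction energy of -39.8 kcal/mol in electronic energy between the separate, relaxed molecules of the two sides at B3LYP-D3(BJ)/def2-SVP in the gas phase. The computed value for the second level is a reaction energy of -44.1 kcal/mol in electronic energy between the separate, relaxed molecules of the two sides at M06-2X/def2-TZVP//B3LYP-D3(BJ)/def2-SVP in the gas phase. The third level has a reaction energy of -44.0 kcal/mol in electronic energy between the separate, relaxed molecules of the two sides at PBE0-D3(BJ)/def2-TZVP//B3LYP-D3(BJ)/def2-SVP in the gas phase.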